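I start with what is drawn. The trifluoroacetyl member is `C[C:2](=[O:9])[O:1][C@@H:5](C(=O)C(F)(F)F)[CH3:7]`. Its C5 bears the acetate oxygen O1, the methyl carbon C7 and the trifluoroacetyl group. The other member is `COC(=O)c1ccc([C@H:5]([CH3:7])[O:1][C:2](C)=[O:9])cc1`. Its C5 bears O1 and C7 as well, and a 4-(methoxycarbonyl)phenyl group takes the place of the trifluoroacetyl group. I see one change. It sits on C5, an atom that loses a bond.

Now I write out the step for the trifluoroacetyl member: `C[C:2](=[O:9])[O:1][C@@H:5](C(=O)C(F)(F)F)[CH3:7]>>C[C:2]([OH:9])=[O:1].O=C(C(F)(F)F)[CH:5]=[CH2:7]`. I read it forward. O9 picks up H7 from C7. H7-O9 forms. H7-C7 breaks. C5-O1 breaks. C7-C5 and C2-O1 rise to double bonds, and C2-O9 drops to a single bond. The reacting atoms form a ring of six atoms at the transition state.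

What would one expect from these structures alone? The forecaster reasoned that C5 would carry developing positive charge. It reasoned that the barrier would answer mainly to how well the group on C5 tolerated that charge. The aryl ring was expected to spread the charge and to conjugate with the forming double bond. The trifluoroacetyl group was expected to pull density away from C5 and to offer no donation. The forecaster concluded that the 4-(methoxycarbonyl)phenyl member would have the lower barrier. It guessed a size for that gap as well.

The level is ωB97M-V/def2-TZVP//B3LYP-D3(BJ)/def2-SVP in the gas phase and the energies are given in electronic energy, unless something else is named; a barrier is counted from the reactant at its lowest located minimum. On the direction of the effect, the blind forecast that the 4-(methoxycarbonyl)phenyl member would have the lower barrier holds: the barrier in electronic energy above the reactant at its lowest located minimum at ωB97M-V/def2-TZVP//B3LYP-D3(BJ)/def2-SVP in the gas phase for the trifluoroacetyl member, 52.0 kcal/mol, is higher than that for the 4-(methoxycarbonyl)phenyl member, 50.0 kcal/mol. The blind forecast of 8.0 kcal/mol for the gap by which the 4-(methoxycarbonyl)phenyl member would lie below the other, both barriers taken in electronic energy above the reactant at its lowest located minimum at ωB97M-V/def2-TZVP//B3LYP-D3(BJ)/def2-SVP in the gas phase, came out 6.0 kcal/mol too large. In the calculation, the barrier in electronic energy above the reactant at its lowest located minimum at ωB97M-V/def2-TZVP//B3LYP-D3(BJ)/def2-SVP in the gas phase of the trifluoroacetyl member lies 2.0 kcal/mol above that of the 4-(methoxycarbonyl)phenyl member.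

Now I look at each transition state. Bond orders are Wiberg bond orders in the IAO basis and charges are IAO charges, at B3LYP-D3(BJ)/def2-SVP. The group sits on C5. The bond to ask about next is C5-O1. At the transition state of the 4-(methoxycarbonyl)phenyl member, H7-O9 is less advanced than C5-O1. I take H7-C7 next: at the transition state of the 4-(methoxycarbonyl)phenyl member, H7-C7 is less advanced than C5-O1.

How do the two members compare over the three bonds? The two members are about the same in the mean share of their change in bond order that the three forming and breaking bonds have made, the charge on H7 and the charge on C7, all at the transition state. I note the position too: the transition state is central in both members. How evenly do the bonds change? The synchronicity at the transition state of the 4-(methoxycarbonyl)phenyl member, 0.84, is smaller than that at the transition state of the trifluoroacetyl member, 0.90. Where does the step end? The reaction energy in electronic energy between the separate, relaxed molecules of the two sides at ωB97M-V/def2-TZVP//B3LYP-D3(BJ)/def2-SVP in the gas phase for the 4-(methoxycarbonyl)phenyl member, 18.0 kcal/mol, is higher than that for the trifluoroacetyl member, 15.2 kcal/mol.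

I go back to C5. The charge on C5 at the transition state of the trifluoroacetyl member, 0.03 e, is more negative than that at the transition state of the 4-(methoxycarbonyl)phenyl member, 0.10 e. The atom that takes H7 is O9. The charge on O9 at the transition state of the 4-(methoxycarbonyl)phenyl member, -0.49 e, is more negative than that at the transition state of the trifluoroacetyl member, -0.44 e.

Does the charge on O9 go along with the barrier here?

In this pair the lower barrier in electronic energy above the reactant at its lowest located minimum at ωB97M-V/def2-TZVP//B3LYP-D3(BJ)/def2-SVP in the gas phase goes with the more negative charge on O9 at the transition state.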